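Which groups sit on or next to the reacting atoms? In the reactant `C/[N:6]=[C:3](C(F)(F)F)/[CH:8]=[CH:5]\[O:4][Si:2](C)(C)C`, O4 bears a trimethylsilyl group, with three methyl groups on Si2. O4 is also joined to C5, and C5 is double-bonded to C8. N6 carries a methyl group and is double-bonded to C3. C3 bears a trifluoromethyl group and is joined to C8. This one open chain holds a silyl enol ether at one end and an imine at the other.

What stands on the product side? The product `C[N:6](/[C:3](C(F)(F)F)=[CH:8]\[CH:5]=[O:4])[Si:2](C)(C)C` is an enamine with an aldehyde at its far end: N6 bears the methyl group and the trimethylsilyl group, and C5 bears one hydrogen and O4.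

As drawn, from left to right, this step is a 1,5-shift of a silyl group from oxygen to nitrogen.

Which bonds to silicon change? N6-Si2 forms, a new bond on the product side, and O4-Si2 breaks.

What happens along the chain between N6 and O4? C3-C8 rises to a double bond, and C5-O4 rises to a double bond. N6-C3 drops to a single bond, and C8-C5 drops to a single bond.

Electronic energies in the gas phase are used throughout; reaction energies are differences between the reactant and the product, each at its lowest located minimum; the two levels differ in how the energy is computed, not in the structures: the geometries are those of B3LYP-D3(BJ)/def2-SVP.

At B3LYP-D3(BJ)/def2-SVP this step's reaction energy is 0.3 kcal/mol; at B3LYP-D3(BJ)/def2-TZVP it is 2.5 kcal/mol: a shift of +2.2 kcal/mol.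

In this class, with 38 steps counted, the shift has its median at +1.5 kcal/mol; +1.1 kcal/mol to +2.2 kcal/mol holds eight of ten; this step, one of those counted, lies at the upper end of that span.

On a further step of the class, the estimate of the reaction energy at B3LYP-D3(BJ)/def2-TZVP is the value at B3LYP-D3(BJ)/def2-SVP plus 1.5 kcal/mol, usually to within 0.7 kcal/mol, as far as that span reaches from the median; that margin is on the change of level alone.

On this step: 0.3 kcal/mol plus 1.5 kcal/mol gives 1.8 kcal/mol; the calculation at B3LYP-D3(BJ)/def2-TZVP has 2.5 kcal/mol, 0.7 kcal/mol away, inside the margin; if the 1.5 kcal/mol is left out, the gap comes to 2.2 kcal/mol.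

How often such an estimate holds was counted on some computed cases of the class; for further cases it may hold less often.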